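Bonds to account for in `C[Si](C)(C)[CH:2]=[N+:6]=[N-:3].CC(=O)[C:8]#[CH:9]>>CC(=O)[C:8]1=[CH:9][C@H:2]([Si](C)(C)C)[N:6]=[N:3]1`: C2-C9 and N3-C8 are the two new ones. No bond is drawn as breaking outright. C2-N6 drops to a single bond. C9-C8 drops from a triple to a double bond. N6-N3 is drawn as a double bond on both sides of the arrow.

As drawn, from left to right, this step is a 1,3-dipolar cycloaddition of a diazo compound to an alkyne.

Now the partners, atom by atom. On the left stands trimethylsilyldiazomethane, `C[Si](C)(C)[CH:2]=[N+:6]=[N-:3]`, with the chain C2, N6, N3. N6 carries a formal plus charge and N3 a formal minus charge. C2 carries one hydrogen and the trimethylsilyl group, attached through silicon. The other partner is methyl ethynyl ketone, `[CH:9]#[C:8]C(C)=O`, and C8 and C9 are its two alkyne carbons. C9 is the terminal carbon and carries a hydrogen. C8 carries the acetyl group, bonded through the carbonyl carbon.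

Which end meets which? C2, the silyl-bearing carbon, bonds to C9, the alkyne carbon with the hydrogen. N3, the terminal nitrogen, bonds to C8, the alkyne carbon with the acetyl group. N6 gains no new partner and stays between C2 and N3. At the saddle point the reacting atoms form a ring of five atoms.

The product is `CC(=O)[C:8]1=[CH:9][C@H:2]([Si](C)(C)C)[N:6]=[N:3]1`. Its five-membered ring runs C8, C9, C2, N6, N3 and back to C8, and no formal charges remain. The ring has one carbon-carbon double bond, C9-C8, and one nitrogen-nitrogen double bond, N6-N3. C2 is the one ring atom with four single bonds: to C9, to N6, to its hydrogen and to silicon. It is drawn with a defined configuration. The trimethylsilyl group on C2 has N6 and C9 as ring neighbours of its carbon. The acetyl group on C8 has N3 and C9 as ring neighbours of its carbon. C9, with its hydrogen, stands between the two substituted ring carbons. No bond inside the acetyl group or the trimethylsilyl group is among the bonds that change.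

At B3LYP-D3(BJ)/def2-SVP in the gas phase: electronic energies, counted from the complex of the two partners; a bond's progress is the share made of its change in Wiberg bond order between the path's two ends. The barrier comes to 13.3 kcal/mol, the reaction energy to -53.5 kcal/mol. The saddle point has C2-C9 at 2.07 Å (bond order 0.41) and N3-C8 at 2.55 Å (bond order 0.18). There the two forming bonds have come 25% of their way on the mean; in its class, 233 steps computed alike, the median is 27% and eight of ten lie between 23% and 30%: this step lies inside that span. Cut in two at their median reaction energy, -44.0 kcal/mol, these steps part so: the more downhill half has its saddle points at a median of 25%, the other half at 28%: in this class the bonds have come less far at the saddle points of the more downhill steps; this step is of the more downhill half. Three classes computed alike, in the order of their median reaction energies, each with that median and with the median of how far the bonds have come at its saddle points: this step's own class, 233 steps: -44.0 kcal/mol, 27%; 162 steps of the kind a [3,3]-sigmatropic rearrangement of an allylic cyanate or thiocyanate to an isocyanate or isothiocyanate: -29.8 kcal/mol, 38%; 632 steps of the kind an electrocyclic ring opening of a cyclobutenone to a vinylketene: -1.5 kcal/mol, 59%. On a next step of this step's class allow for 4 points to either side of the class's median: eight of ten or more of its steps lie within that; less far the more downhill that next step is.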